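The question is which bonds change in the step `[H]/N=[C:9](/N)[NH:8][N:5]=[CH2:1]>>[H]/N=[C:9](/N)[N+:5](=[CH2:1])[NH-:8]`, and what barrier the calculation assigns to it.

C9 carries an imino group and an amino group, and its third neighbour is N8. N8 bears one hydrogen and stands between C9 and N5. N5 bears no hydrogen and is doubly bonded to C1, a methylene end with two hydrogens. The heavy atoms C9, N8, N5 and C1 thus form an open chain, with the two further nitrogens as branches on C9. The reactant is drawn neutral, with a formal charge on none of its atoms. Steps of two public data sets, computed anew, with the same pattern of forming, breaking and order-changing bonds between the same elements make up its class.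

One bond forms and one breaks in this step. N8-C9 breaks and C9-N5 forms, so C9, with its imino and amino groups, passes from N8 to the neighbouring nitrogen N5. The nitrogen-nitrogen bond stands on both sides of the arrow, and every hydrogen keeps its place: N8 keeps its one hydrogen and C1 keeps its two. The imino and amino groups stay on C9, and no ring is drawn on either side. In the product `[H]/N=[C:9](/N)[N+:5](=[CH2:1])[NH-:8]`, the new bond C9-N5 gives N5 three neighbours, C9, N8 and C1, and N5 now bears a formal positive charge. N8 now has N5 as its one heavy neighbour and bears a formal negative charge, so the two formal charges stand on adjacent nitrogens. As drawn, the double bond between N5 and C1 stands in the product too.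

Geometries from B3LYP-D3(BJ)/def2-SVP; on them electronic energies in the gas phase, barriers from the minimum at the reactant end of the path. 74.7 kcal/mol at M06-2X/def2-TZVP, 74.6 kcal/mol at ωB97M-V/def2-TZVP: this step's barrier moves by -0.1 kcal/mol between the two. In its class, 59 steps computed alike, the same change comes to -0.1 kcal/mol in the median and to between -1.8 kcal/mol and +0.6 kcal/mol in eight of ten: this step lies inside that span. The class's median move, -0.1 kcal/mol, is small: what counts on a next step of this class computed alike is the allowance: the barrier at M06-2X/def2-TZVP with the median added came within 1.7 kcal/mol of the barrier at ωB97M-V/def2-TZVP in eight of ten or more of these steps. For this step the sum is 74.6 kcal/mol and the barrier at ωB97M-V/def2-TZVP 74.6 kcal/mol: 0.0 kcal/mol apart, within the allowance; without the median added the miss is 0.1 kcal/mol; this step is itself among the 59 steps counted.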